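In the open-chain reactant `C/[C:6](N)=[N:9]\[CH:4]=[C:2](/C)N`, the two carbon atoms that become joined are the ends of a chain of four atoms, C2, C4, N9 and C6. Each end carries the same pair of groups: C2 bears a methyl group and an amino group, and C6 likewise bears a methyl group and an amino group. Between them stand C4, which holds only a hydrogen, and the unsubstituted nitrogen N9. In the product `C[C:6]1(N)[N:9]=[CH:4][C:2]1(C)N` the ends are linked.

The drawn structures fix the bookkeeping of the step. C6-C2 forms. C2-C4 drops to a single bond, C4-N9 rises to a double bond, and C6-N9 drops to a single bond. At the saddle point the reacting atoms form a ring of four atoms. Both C2 and C6 end up bonded to four non-hydrogen neighbours in the product, each keeping its methyl and amino group.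

What the structures leave open is the energetic cost. How high is the barrier to closing this ring, where does the product lie against the reactant, and how much do these quantities move when the method is changed while the structures are kept? For what follows, the level is B3LYP-D3(BJ)/def2-SVP in the gas phase and the energies are given in electronic energy, unless something else is named; a barrier is counted from the minimum at the reactant end of the path.

For the climb to the saddle point, the calculation gives a barrier of 41.0 kcal/mol in electronic energy above the minimum at the reactant end of the path at B3LYP-D3(BJ)/def2-SVP in the gas phase. For the step as a whole it gives a reaction energy of 24.9 kcal/mol in electronic energy between the minima at the two ends of the path at B3LYP-D3(BJ)/def2-SVP in the gas phase.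

The two remaining methods are single points on the saddle point and on the minima on both sides. With the first of these functionals the calculation gives a barrier of 41.6 kcal/mol in electronic energy above the minimum at the reactant end of the path at M06-2X/def2-TZVP//B3LYP-D3(BJ)/def2-SVP in the gas phase. Set against the starting value, going from B3LYP-D3(BJ)/def2-SVP to M06-2X/def2-TZVP//B3LYP-D3(BJ)/def2-SVP, in electronic energy in the gas phase, moves the barrier, counted from the minimum at the reactant end of the path, by 0.6 kcal/mol, which counts as about the same. The product end comes out with a reaction energy of 21.3 kcal/mol in electronic energy between the minima at the two ends of the path at M06-2X/def2-TZVP//B3LYP-D3(BJ)/def2-SVP in the gas phase.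

With the second functional the calculation gives a barrier of 39.5 kcal/mol in electronic energy above the minimum at the reactant end of the path at ωB97M-V/def2-TZVP//B3LYP-D3(BJ)/def2-SVP in the gas phase. Here going from B3LYP-D3(BJ)/def2-SVP to ωB97M-V/def2-TZVP//B3LYP-D3(BJ)/def2-SVP, in electronic energy in the gas phase, lowers the barrier, counted from the minimum at the reactant end of the path, by 1.4 kcal/mol. For the ring closure from end to end, the same treatment gives a reaction energy of 18.0 kcal/mol in electronic energy between the minima at the two ends of the path at ωB97M-V/def2-TZVP//B3LYP-D3(BJ)/def2-SVP in the gas phase.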